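In `O[CH:8]=[O:1].O[CH2:3][CH2:6][NH2:7]>>O[CH:8]([OH:1])[CH2:3]O.[NH:7]=[CH2:6]` the bonds to make are C3-C8 and H7-O1, and the bonds to break are C3-C6 and N7-H7. The steps of one class all share one pattern of changing bonds between the same elements; in this step a carbon-carbon bond forms, a hydrogen-oxygen bond forms, a carbon-carbon bond breaks, a hydrogen-nitrogen bond breaks, a carbon-nitrogen single bond becomes a double bond and a carbon-oxygen double bond becomes a single bond; the members are steps that start from two molecules, taken from a public data set and computed anew. The sorting looks at the changing bonds and at which of them share an atom, at nothing beyond in the molecules; the members hold up to 10 non-hydrogen atoms. One molecule is formic acid, `[O:1]=[CH:8]O`: its carbon C8 bears one hydrogen and a hydroxyl group and is double-bonded to O1. The other is ethanolamine, `[NH2:7][CH2:6][CH2:3]O`, a chain of two carbons: C3 bears a hydroxyl group and two hydrogens, C6 bears two hydrogens and the amino nitrogen N7, and H7 is one of the two hydrogens on N7. H7 passes from N7 to O1, the carbonyl oxygen of the acid, and C3 passes from C6 to C8, the carbonyl carbon. C6-N7 rises to a double bond and C8-O1 drops to a single bond. At the saddle point the reacting atoms C3, C8, O1, H7, N7 and C6 form a ring of six atoms. One product, `O[CH2:3][CH:8](O)[OH:1]`, has a new carbon-carbon link between C3 and C8, and C8 now bears two hydroxyl groups and one hydrogen. The other product is methanimine, `[CH2:6]=[NH:7]`, in which C6 bears two hydrogens and N7 bears one. On geometries from B3LYP-D3(BJ)/def2-SVP throughout: electronic energies in the gas phase, with barriers from the separated molecules. The barrier of this step: 79.4 kcal/mol at B3LYP/def2-SVP; 74.1 kcal/mol at B3LYP-D3(BJ)/def2-SVP; the move, -5.3 kcal/mol. In its class, 98 steps computed alike, the same change comes to -7.1 kcal/mol in the median and to between -8.4 kcal/mol and -5.4 kcal/mol in eight of ten: this step lies over the upper end of that span. What carries over to a next step computed alike is the barrier at B3LYP/def2-SVP plus the class's median, with an allowance of 1.7 kcal/mol, as an estimate of the barrier at B3LYP-D3(BJ)/def2-SVP: in the class itself that held for eight of ten or more of the steps. For this step the sum of 79.4 kcal/mol and the median is 72.3 kcal/mol; the barrier at B3LYP-D3(BJ)/def2-SVP is 74.1 kcal/mol, 1.8 kcal/mol away, outside the allowance; without the median the distance is 5.3 kcal/mol. This step is one of the 98 steps counted.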